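In `CC[C:2]#[N+:1][N-:6]C.CO[C:7]#[CH:8]>>CC[c:2]1[n:1][n:6](C)[c:7](OC)[cH:8]1` the bonds to be made are C2-C8 and N6-C7, and the list of bonds to break outright is empty. The step drawn here, read from left to right, is a 1,3-dipolar cycloaddition of a nitrile imine to an alkyne.

What does each molecule bring? The nitrile imine `CC[C:2]#[N+:1][N-:6]C` brings a chain of three reacting atoms: C2, N1 and N6. C2 carries an ethyl group and is drawn with a triple bond to N1. N1 bears the formal positive charge and carries no group of its own. N6 is joined to N1 by a single bond, and it bears the formal negative charge and a methyl group. The alkyne `[CH:8]#[C:7]OC` brings two reacting carbons, joined by the triple bond C8-C7. C7 carries a methoxy group through its oxygen, and C8 carries a hydrogen.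

Which end meets which? The drawn product gives the answer. C2, the ethyl-bearing end of the chain, is bonded to C8, the hydrogen-bearing carbon of the alkyne. N6, the methyl-bearing end, is bonded to C7, the methoxy-bearing carbon.

What becomes of the bonds already present? C2-N1 and C8-C7 are triple bonds on the left of the drawing, and on the right each is a bond of a ring. The two nitrogens remain bonded to each other in that ring.

What is new in the product? The product `CC[c:2]1[cH:8][c:7](OC)[n:6](C)[n:1]1` holds a pyrazole, a new ring of five atoms closed by C2-C8 and N6-C7. Each substituent remains on its own atom. The formal charges on N1 and N6 are gone from the drawing.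

Geometries from B3LYP-D3(BJ)/def2-SVP; on them electronic energies in the gas phase, barriers from the separated molecules.

8.9 kcal/mol at M06-2X/def2-TZVP, 7.4 kcal/mol at ωB97M-V/def2-TZVP: this step's barrier moves by -1.5 kcal/mol between the two. The class's own record, 103 steps computed alike: a median move of -1.5 kcal/mol, eight of ten from -2.1 kcal/mol to -1.1 kcal/mol: this step lies inside that span. A next step of this class computed alike: its barrier at M06-2X/def2-TZVP plus the class's median, give or take 0.6 kcal/mol, is what to expect at ωB97M-V/def2-TZVP: it held in eight of ten or more of these steps. For this step too the sum came within the allowance: 7.4 kcal/mol, 0.0 kcal/mol from its barrier at ωB97M-V/def2-TZVP.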